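Draw the two starting materials side by side, `[CH2:4]=[CH:9][CH2:3][S:2][C:1](=[CH2:5])C(C)(C)C` and `[CH2:4]=[CH:9][CH2:3][S:2][C:1](=[CH2:5])OCC`. Both have the same allyl chain on sulfur, and both have the same methylene end, C5, on C1. The one difference is the group on C1: a tert-butyl group in one member, an ethoxy group in the other. With labels, the two reactions are `CC(C)(C)[C:1]([S:2][CH2:3][CH:9]=[CH2:4])=[CH2:5]>>CC(C)(C)[C:1](=[S:2])[CH2:5][CH2:4][CH:9]=[CH2:3]` and `CCO[C:1]([S:2][CH2:3][CH:9]=[CH2:4])=[CH2:5]>>CCO[C:1](=[S:2])[CH2:5][CH2:4][CH:9]=[CH2:3]`. Across the step, C5-C4 forms and S2-C3 breaks, while C1-S2 rises to a double bond and C1-C5 drops to a single bond. At the other end of the chain, C3-C9 rises to a double bond and C9-C4 drops to a single bond. The reacting atoms form a ring of six atoms, a chair, at the transition state of both members. C1 is one of those reacting atoms, so the varied group sits right on an atom whose bonds change.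

The forecaster reasoned that C1 would become electron-poor as the new carbon-sulfur double bond develops. It reasoned that a lone pair on the ethoxy oxygen would push electron density into the forming thiocarbonyl. It expected the tert-butyl group to offer no such lone pair. The forecaster also judged that conjugation at the transition state would outweigh conjugation of the ethoxy group in the reactant. The forecaster expected the ethoxy member to have the lower barrier, and it guessed a size for the gap.

The level is ωB97M-V/def2-TZVP//B3LYP-D3(BJ)/def2-SVP in the gas phase and the energies are given in electronic energy, unless something else is named; a barrier is counted from the reactant at its lowest located minimum. The blind forecast that the ethoxy member would have the lower barrier holds: the barrier in electronic energy above the reactant at its lowest located minimum at ωB97M-V/def2-TZVP//B3LYP-D3(BJ)/def2-SVP in the gas phase for the tert-butyl member, 25.9 kcal/mol, is higher than that for the ethoxy member, 24.4 kcal/mol. On the size of the gap, the blind forecast of 3.0 kcal/mol for the gap by which the ethoxy member would lie below the other, both barriers taken in electronic energy above the reactant at its lowest located minimum at ωB97M-V/def2-TZVP//B3LYP-D3(BJ)/def2-SVP in the gas phase, came out 1.5 kcal/mol too large, which counts as a hit. Going from the tert-butyl member to the ethoxy member, the barrier in electronic energy above the reactant at its lowest located minimum at ωB97M-V/def2-TZVP//B3LYP-D3(BJ)/def2-SVP in the gas phase of the ethoxy member lies 1.5 kcal/mol below that of the tert-butyl member.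

Now the transition states of the two members. Bond orders are Wiberg bond orders in the IAO basis, at B3LYP-D3(BJ)/def2-SVP. C1 carries C5, the carbon that takes up the new bond. The next bond to ask about is C5-C4. The share of its change in bond order that C5-C4 has made at the transition state of the tert-butyl member, 43%, is larger than that at the transition state of the ethoxy member, 35%. The other neighbour of C1 is S2, and S2-C3 is the bond that breaks. The share of its change in bond order that S2-C3 has made at the transition state of the ethoxy member, 47%, is smaller than that at the transition state of the tert-butyl member, 53%. Over the pair of bonds, the mean share of their change in bond order that the two forming and breaking bonds have made at the transition state of the ethoxy member, 41%, is smaller than that at the transition state of the tert-butyl member, 48%. The next question is how evenly the two bonds change. The synchronicity at the transition state of the tert-butyl member, 0.89, and that at the transition state of the ethoxy member, 0.86, are about the same. As for the place on the path, the transition state is central in both members.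

The step ends at the thiocarbonyl products, `C=CCCC(=S)C(C)(C)C` for the tert-butyl member and `C=CCCC(=S)OCC` for the ethoxy member. The reaction energy in electronic energy between the separate, relaxed molecules of the two sides at ωB97M-V/def2-TZVP//B3LYP-D3(BJ)/def2-SVP in the gas phase for the ethoxy member, -16.1 kcal/mol, is lower than that for the tert-butyl member, -4.3 kcal/mol. One more pair of barriers closes the comparison. The barrier in electronic energy above the reactant at its lowest located minimum at B3LYP-D3(BJ)/def2-SVP in the gas phase for the ethoxy member, 16.9 kcal/mol, is lower than that for the tert-butyl member, 18.9 kcal/mol.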